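What can be read off the drawing before any number is asked for? The reactant is `[H]/N=[C:6](/C#N)[CH2:9][C:7](=C)[O:8]C`. C6 is an imine carbon that carries a cyano group, and the methylene C9 links it to C7. C7 bears a terminal methylene through a double bond and the methoxy oxygen O8. The products are the allene `C=[C:7]=[CH2:9]` and the methyl imidate `[H]/N=[C:6](/C#N)[O:8]C`. So the oxygen has to change its carbon: C6-O8 forms, C9-C6 breaks, C7-O8 breaks, and C9-C7 rises to a double bond. The reacting atoms C6, C9, C7 and O8 close a ring of four atoms at the transition state.

What would one expect from these structures alone? The forecaster reasoned that the cyano group and the imine nitrogen should make C6 an electrophilic carbon, and that O8 could serve as the nucleophile within the molecule. It reasoned that O8 should therefore build up its bond to C6 while the bond from C6 to C9 stays largely intact, and that this carbon-carbon bond would stretch and give way only afterwards. The forecaster expected a single transition state with the rest of the change unfolding behind it, a profile in two stages. The forecaster judged the trade of bonds to be roughly balanced in energy, so the transition state should lie near the middle of the change. The forecaster thought that the ring of four atoms would give poor orbital overlap, so the barrier should exceed that of a pericyclic step through six centres.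

Each of these points needs a number, and a number needs its conventions. For the energies, barriers are counted from the minimum at the reactant end of the path; unless something else is named they are given in electronic energy, in the gas phase, at B3LYP-D3(BJ)/def2-SVP. For the bonds, the bond orders are of Wiberg's kind, in the IAO basis and the charges are IAO charges.

Where do the three bonds of the ring stand on the way up, and what has been paid there? In the calculation, at 24% of the stretch of the path in which the bonds change the electronic energy at B3LYP-D3(BJ)/def2-SVP in the gas phase is 51.1 kcal/mol above the minimum at the reactant end of the path, with C6-O8 at 1.84 Å (bond order 0.23), C9-C6 at 1.76 Å (0.84), C7-O8 at 1.45 Å (0.93).

The next thing to know is where the top of the path lies and what the same three bonds look like there. Followed on along the path, at 59% of that stretch the energy is 87.3 kcal/mol, with C6-O8 at 1.56 Å (bond order 0.70), C9-C6 at 2.07 Å (0.40), C7-O8 at 1.78 Å (0.46).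

How high is that top as a barrier? The path's own level yields a barrier in electronic energy above the minimum at the reactant end of the path at B3LYP-D3(BJ)/def2-SVP in the gas phase that comes to 87.3 kcal/mol. Does a second functional on the same geometries give another value? The single-point energies yield a barrier in electronic energy above the minimum at the reactant end of the path at ωB97M-V/def2-TZVP//B3LYP-D3(BJ)/def2-SVP in the gas phase that comes to 91.2 kcal/mol. On the height, then, the blind forecast of 43.0 kcal/mol for the barrier in electronic energy above the minimum at the reactant end of the path at B3LYP-D3(BJ)/def2-SVP in the gas phase lies 44.3 kcal/mol under the calculated value.

Now the position of the saddle point. The blind forecast that the transition state would be central does not hold: judged by how far the bond changes have come, the transition state is late.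

What of the profile as a whole? The forecast that the path would run in two stages does not hold: along the path the bonds change in one stage.

One question is left, the sequence of the oxygen's new bond and the carbon-carbon cleavage. The midpoints of the two changes are what has to be known. For the new bond, C6-O8 reaches half of its change at 47% of the stretch of the path in which the bonds change; for the bond that opens, C9-C6 reaches half of its change at 53% of that stretch. The blind forecast that C6-O8 would change before C9-C6 along the path has the numbers leaning for it: they put C6-O8 ahead, though not by enough on every measure for a firm call.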